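`FC(F)[C:5](C(F)F)=[O+:1][O-:2].Brc1ccc(C[OH:8])cc1`

C5 carries two difluoromethyl groups and a double bond to O1. O1 bears a formal plus charge and is joined to O2, which bears a formal minus charge. In the other molecule, O8 carries H8 and sits on a methylene group attached to a benzene ring, with a bromine on the ring position opposite that methylene.

The step as drawn is `FC(F)[C:5](C(F)F)=[O+:1][O-:2].Brc1ccc(C[OH:8])cc1>>FC(F)[C:5](C(F)F)([O:1][OH:2])[O:8]Cc1ccc(Br)cc1`.

The step drawn here, read from left to right, is an addition of the O-H bond of a single water or alcohol molecule across a carbonyl oxide, computed in the gas phase.

Partner A is `[O-:2][O+:1]=[C:5](C(F)F)C(F)F`, which bears O1, O2 and C5, and partner B is `[OH:8]Cc1ccc(Br)cc1`, which bears H8 and O8.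

Comparing the two sides, C5-O8 forms, O2-H8 forms and O8-H8 breaks, while C5-O1 drops to a single bond. In the product, C5 has four single bonds: two to the difluoromethyl groups, one to O1 and one to O8. H8 now caps the oxygen chain at O2, and the formal charges on O1 and O2 are gone.

That leaves several open questions. How close are the atoms at the saddle point? Does H8 leave O8 while O8 is reaching C5? Which partner gives electrons? What does the bending cost, and how high is the climb?

Start with the geometry. The saddle point, with a single imaginary frequency of 197i cm-1, has C5-O8 at 2.03 Å and O2-H8 at 1.63 Å and O8-H8 at 1.02 Å at the transition state. The alcohol starts with an O8-H8 distance of 0.98 Å at the reactant end of the path, and the product has a C5-O8 distance of 1.40 Å at the product end of the path and an O2-H8 distance of 0.97 Å.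

For the next question, charges are IAO charges and bond orders are Wiberg bond orders in the IAO basis, at B3LYP-D3(BJ)/def2-SVP. How far has each bond come? C5-O8 stands at 28% of its change in bond order at the transition state, and O2-H8 stands at 14% of its change in bond order. On the hydrogen's two bonds, O8-H8 and O2-H8 are about equally far along at the transition state. The bond between C5 and O1 shows a bond order of 1.43 for C5-O1 at the transition state.

Where does this place the saddle point between the two ends of the path? The three forming and breaking bonds have made 19% of their change in bond order on average, and the saddle point is early.

Now for the flow of electrons between the partners. On the orbital side, the gap from the HOMO of partner B to the LUMO of partner A at B3LYP-D3(BJ)/def2-SVP, 3.0 eV, is smaller than the gap from the HOMO of partner A to the LUMO of partner B at B3LYP-D3(BJ)/def2-SVP, 6.9 eV. The alcohol oxygen has -0.56 e on O8 at the reactant end of the path and then -0.46 e on O8 at the transition state. The terminal oxygen of partner A has -0.42 e on O2 at the reactant end of the path and then -0.48 e on O2 at the transition state.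

Energies come next, and energies are given in free energy (harmonic, 1 atm) at ωB97M-V/def2-TZVP//B3LYP-D3(BJ)/def2-SVP in the gas phase and a barrier is counted from the complex of the two partners, unless something else is named.

What does it cost to bend each partner into shape? The electronic distortion energy of partner B at B3LYP-D3(BJ)/def2-SVP in the gas phase, 5.1 kcal/mol, is smaller than that of partner A, 13.8 kcal/mol. Once bent, the partners feel an electronic interaction energy of -29.2 kcal/mol between the two distorted partners at the transition state at B3LYP-D3(BJ)/def2-SVP in the gas phase.

How high is the climb? The calculation finds a barrier that comes to 6.3 kcal/mol above the complex of the two partners, in free energy (harmonic, 1 atm) at ωB97M-V/def2-TZVP//B3LYP-D3(BJ)/def2-SVP in the gas phase.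

Where does the step end? The path closes with a reaction energy of -40.3 kcal/mol between the minima at the two ends of the path, in free energy (harmonic, 1 atm) at ωB97M-V/def2-TZVP//B3LYP-D3(BJ)/def2-SVP in the gas phase.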